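`Cl[c:2]1o[cH:9][cH:6][cH:5]1.CO/[CH:7]=[CH:8]/C#N`

Take your pencil and draw the ring of atoms in which the bonds change: C2, C5, C6 and C9 of the furan, then C7 and C8 of the alkene, six atoms in all at the transition state. Here is the chloro member as our worked drawing: `Cl[c:2]1o[cH:9][cH:6][cH:5]1.CO/[CH:7]=[CH:8]/C#N>>CO[C@H:7]1[C@@H:9]2O[C@@:2](Cl)([CH:5]=[CH:6]2)[C@@H:8]1C#N`. Read it with me. The five-membered ring of `Cl[c:2]1[cH:5][cH:6][cH:9]o1` holds four carbons and one oxygen, and that oxygen links C2 to C9 and stays outside our six atoms. The partner `CO/[CH:7]=[CH:8]/C#N` brings the other two carbons: C7, which carries the methoxy group, and C8, which carries the cyano group.

Which bonds form? Two: C2-C8 forms and C9-C7 forms. Does anything break? Nothing on this list is lost outright; the other changes are changes of order. C2-C5 drops to a single bond, C6-C9 drops to a single bond, and C8-C7 drops to a single bond. C5-C6 rises to a double bond. Do the bookkeeping on the drawing: among the ring atoms you start with three double bonds, and you end with one double bond and two new single bonds.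

Now look at the product, `CO[C@@H:7]1[C@@H:8](C#N)[C@:2]2(Cl)[CH:5]=[CH:6][C@H:9]1O2`. The six atoms make a six-membered carbon ring, and the old ring oxygen bridges C2 and C9. Count the neighbours of C2. In the furan it has three: the oxygen, C5 and its group. In the product it has four, with C8 as the new one. C9 goes the same way, with a hydrogen where C2 has its group and C7 as its new neighbour. The cyano group stays on C8, so in the product it stands on the carbon next to C2. The methoxy group of the partner stays on C7, next to C9.

What differs from member to member? Only the group on C2. The chloro member has a chlorine atom there. The methoxy member, `CO[c:2]1[cH:5][cH:6][cH:9]o1`, has a methoxy group, the methylthio member, `CS[c:2]1[cH:5][cH:6][cH:9]o1`, has a methylthio group, and the bromo member, `Br[c:2]1[cH:5][cH:6][cH:9]o1`, has a bromine atom. The partner is the same throughout. Notice where the change sits: directly on a reacting atom, on the end of the diene that meets the cyano-bearing carbon. The other end, C9, carries the same hydrogen in all four.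

You can sort the members by the atom bound to C2. In the methoxy and methylthio members that atom is oxygen or sulfur, and it carries a methyl group in turn. In the chloro and bromo members it is a halogen and carries nothing further.

That leaves the open questions. How high is each barrier? And which other quantity changes from member to member along with it: the reaction energy, the progress of the new bonds, their lengths?

We need one convention for the energies: energies are given in electronic energy at ωB97M-V/def2-TZVP//B3LYP-D3(BJ)/def2-SVP in the gas phase, unless something else is named, and a barrier is counted from the separated molecules. Each member's transition state is the exo one; the endo paths are not compared here. How high, then, is each member's barrier? In rising order of the barrier in electronic energy above the separated molecules at ωB97M-V/def2-TZVP//B3LYP-D3(BJ)/def2-SVP in the gas phase: the methoxy member, 22.3 kcal/mol; the methylthio member, 25.9 kcal/mol; the chloro member, 28.2 kcal/mol, and the bromo member, 28.5 kcal/mol, about the same. You are looking at a range of 6.2 kcal/mol between the lowest and the highest value of the barrier in electronic energy above the separated molecules at ωB97M-V/def2-TZVP//B3LYP-D3(BJ)/def2-SVP in the gas phase in the series. Alongside it stands a range of 7.0 kcal/mol between the lowest and the highest value of the barrier in electronic energy above the separated molecules at B3LYP-D3(BJ)/def2-SVP in the gas phase in the series.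

Keep that order beside your drawing, and take one quantity at a time. Start with the energy of the whole reaction, from the two separate molecules to the relaxed product. In rising order of the reaction energy in electronic energy between the separate, relaxed molecules of the two sides at ωB97M-V/def2-TZVP//B3LYP-D3(BJ)/def2-SVP in the gas phase: the methoxy member, -11.1 kcal/mol; the chloro member, -9.4 kcal/mol, and the bromo member, -9.2 kcal/mol, about the same; the methylthio member, -7.6 kcal/mol. Does the reaction energy go along with the barrier here? Among the four members, in three of the five pairs that differ in both, the lower barrier in electronic energy above the separated molecules at ωB97M-V/def2-TZVP//B3LYP-D3(BJ)/def2-SVP in the gas phase goes with the lower reaction energy between the separate, relaxed molecules of the two sides, in the other two with the higher: the two do not go one way together.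

Now the two new bonds at the transition state. We need a second convention here: the bond orders are of Wiberg's kind, in the IAO basis, at B3LYP-D3(BJ)/def2-SVP. How far have the forming bonds come? Take the methoxy and methylthio members. In the calculation, on average the two forming bonds stand at 47% of their change in bond order at the transition state of the methoxy member, and on average the two forming bonds stand at 50% of their change in bond order at the transition state of the methylthio member. Turn to the chloro and bromo members: on average the two forming bonds stand at 48% of their change in bond order at the transition state of the chloro member, and on average the two forming bonds stand at 48% of their change in bond order at the transition state of the bromo member. Where on the path does the saddle point stand? The transition state is central in all four members.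

An average can hide a difference between the two bonds, so split it. Which of them has come further? C9-C7 is further along than C2-C8 at the transition state of the methoxy member, and at the transition state of the methylthio member, C9-C7 is further along than C2-C8. At the transition state of the chloro member, C2-C8 is less advanced than C9-C7, and at the transition state of the bromo member, C2-C8 is less advanced than C9-C7. And how evenly do the two change? Here you have a synchronicity of 0.46 at the transition state of the methoxy member and a synchronicity of 0.51 at the transition state of the methylthio member. Next to these come a synchronicity of 0.69 at the transition state of the chloro member and a synchronicity of 0.69 at the transition state of the bromo member.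

Now the plain distances. Begin with the contact from C2, the atom that bears the varied group, to C8. In rising order of the length of C2-C8 at the transition state: the bromo member, 2.36 Å, and the chloro member, 2.36 Å, about the same; the methylthio member, 2.51 Å; the methoxy member, 2.56 Å. Does the C2-C8 distance at the transition state go along with the barrier? Among the four members, in every pair that differs in both, the lower barrier in electronic energy above the separated molecules at ωB97M-V/def2-TZVP//B3LYP-D3(BJ)/def2-SVP in the gas phase goes with the longer C2-C8 distance at the transition state.

Turn to the other contact, C9-C7, which joins the end of the diene that carries a hydrogen to the carbon with the methoxy group. In rising order of the length of C9-C7 at the transition state: the methylthio member, 1.74 Å, and the methoxy member, 1.76 Å, about the same; the bromo member, 1.87 Å, and the chloro member, 1.88 Å, about the same. Does the C9-C7 distance at the transition state go along with the barrier? Among the four members, in every pair that differs in both, the lower barrier in electronic energy above the separated molecules at ωB97M-V/def2-TZVP//B3LYP-D3(BJ)/def2-SVP in the gas phase goes with the shorter C9-C7 distance at the transition state; in one further pair the barrier differs though that distance does not.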